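`COc1cccc([C:7]2=[CH:4][CH2:11][CH:8]=[CH:2][CH2:5]2)c1`

A phenyl ring with a methoxy group meta to its point of attachment sits on C7, a vinylic carbon of the six-membered ring that reacts, and this ring bears no other substituent. The step as drawn is `COc1cccc([C:7]2=[CH:4][CH2:11][CH:8]=[CH:2][CH2:5]2)c1>>COc1cccc(-[c:7]2[cH:4][cH:11][cH:8][cH:2][cH:5]2)c1.[H][H]`. As drawn, from left to right, this step is a loss of dihydrogen from a cyclohexa-1,4-diene to an arene.

The ring of the reactant runs C7, C4, C11, C8, C2, C5 and back to C7. Its two double bonds are C4-C7 and C2-C8, and a methylene carbon separates them on each side. C11 is one methylene carbon: it stands between C4 and C8 and carries H11 and a second hydrogen. C5 is the other: it stands between C2 and C7 and carries H5 and a second hydrogen. C5 is therefore a direct neighbour of the aryl-bearing C7, whereas C11 is two bonds from it. C11 and C5 are three ring bonds apart by either path around the ring. C4, C8 and C2 each carry one hydrogen. Two bonds to hydrogen break, H11-C11 and C5-H5, one at each methylene carbon. One bond forms, H11-H5, and it joins the two departing hydrogens as dihydrogen. Within the ring, C11-C4, C11-C8, C7-C5 and C5-C2, all drawn single in the reactant, gain double-bond character. C4-C7 and C2-C8, drawn double in the reactant, give up part of theirs. What is new in the product is a benzene ring in place of the diene ring: C11 and C5 now bear one hydrogen each, and C7 bears the methoxyphenyl group.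

On geometries from B3LYP-D3(BJ)/def2-SVP throughout: electronic energies in the gas phase, with barriers from the reactant at its lowest located minimum. 50.2 kcal/mol at M06-2X/def2-TZVP, 49.3 kcal/mol at ωB97M-V/def2-TZVP: this step's barrier moves by -0.9 kcal/mol between the two. For that change the class's median is -0.7 kcal/mol over 73 steps computed alike; eight of ten lie between -0.9 kcal/mol and -0.4 kcal/mol; this step lies at the lower edge of that span. For a next step of this class computed alike: add the class's median to the barrier at M06-2X/def2-TZVP and allow for 0.3 kcal/mol: in eight of ten or more of these steps the sum lay that near the barrier at ωB97M-V/def2-TZVP. On this step itself 50.2 kcal/mol with the median added gives 49.5 kcal/mol, 0.2 kcal/mol from the 49.3 kcal/mol at ωB97M-V/def2-TZVP: within that allowance; taken as it is, the barrier at M06-2X/def2-TZVP misses that at ωB97M-V/def2-TZVP by 0.9 kcal/mol; this step is itself among the 73 steps counted.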